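`[O:4]=[C:9]([CH2:1][CH3:6])[NH:2][c:7]1c2[NH:3]C([C@](c2cc(NC(=O)CC)[cH:8]1)(O)CC#N)=O`

I start at the bond C9-N2. It joins the carbonyl carbon of a propanoyl group to the amide nitrogen. Here is the whole molecule: `[O:4]=[C:9]([CH2:1][CH3:6])[NH:2][c:7]1c2[NH:3]C([C@](c2cc(NC(=O)CC)[cH:8]1)(O)CC#N)=O`

No bond forms or breaks: this is a turn around the bond from carbon to nitrogen of an N-aryl amide. N2 carries H2 and the ring carbon C7. C9 carries O4 and an ethyl arm, running through C1 to C6. C7 belongs to a benzene ring. One neighbour of C7 is C8. The other neighbour bears the nitrogen of a fused lactam ring, and that nitrogen carries H3. I see H3 on the same edge of the ring as the amide. The lactam ring also holds a carbon with a hydroxyl group and a cyanomethyl arm. A second propanoyl amide sits on the far side of the benzene ring.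

Both geometries and energies were produced by a neural network potential named OrbMol v2. I have questions. Which group holds the side of O4 at each end? How far does H3 stand from O4 along the path? Does N2 keep its shape at the top? Does anything else turn? What does the climb cost?

I take the ends first. The side of O4 is held by C7 in the first minimum and by H2 in the second minimum. The torsion angle O4-C9-N2-H2 moves from about 175° through 68° in the transition structure to about 10°. The torsion O4-C9-N2-C7 reads -66° at the saddle point, against about 5° in the first minimum and about 170° in the second minimum. At the saddle point both groups on N2 lean toward O4, one on each face of the carbonyl plane.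

Now I look at the axis. In the first minimum C9-N2 is 1.36 Å, at the saddle point 1.44 Å, in the second minimum 1.38 Å. The sum of the three bond angles at N2 is 359° in the first minimum, about 345° at the saddle point and 357° in the second minimum. H3···O4 is 1.9 Å in the first minimum, 2.2 Å in the transition structure and 4.0 Å in the second minimum.

Then I check the other bonds. C7-N2 turns as well on the way. In the first minimum the tilt about C7-N2, counted from flat, is about 35°, at the saddle point about 10°, in the second minimum about 80°. The group joined through C9-C1 turns as well. In the first minimum the torsion angle N2-C9-C1-C6 is about 155°, at the transition state 61°, in the second minimum about 180°.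

The potential imitates ωB97M-V in def2-TZVPD. Now I read the energies. Barriers start from the starting minimum, in gas-phase electronic energy. The path takes a climb of 20.6 kcal/mol to the saddle point. The path started from a single starting conformer. I also note 16.0 kcal/mol for the reverse step. Counted from the start, the final form is 4.6 kcal/mol higher. Only one of the two paths over the top was followed.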